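`C=[C:2]1[O:8][C:7](=O)[C@:4]1(C)c1ccoc1`

Let us start with what stands on the board. We have a ring of four atoms: C2, O8, C7 and C4. C2 carries an exocyclic methylene group and is bonded to O8 and to C4. C7 carries the carbonyl oxygen and is bonded to O8 and to C4, so O8 stands between the two carbons that bear double bonds. C4 is the quaternary centre: besides C2 and C7 it holds a methyl group and a furan ring, and it is the one stereocentre in the drawing. Here is the whole change: `C=[C:2]1[O:8][C:7](=O)[C@:4]1(C)c1ccoc1>>C=[C:2]=[O:8].C[C:4](c1ccoc1)=[C:7]=O`.

The step drawn here, read from left to right, is a [2+2] cycloreversion of a 4-alkylidene beta-lactone to two ketenes.

Reading the two sides against each other, we see that two ring bonds break, C4-C2 and C7-O8, and that they lie opposite each other in the ring. O8-C2 rises to a double bond, and so does C4-C7. The methylene group and C2 go off with O8 in the ketene `C=C=O`. C4 and C7 stay joined in `C[C:4](=[C:7]=O)c1ccoc1`, with the methyl group and the furan ring still on C4. We have two ring bonds to follow and a transition state to find.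

We need a word on the measure here: charges are IAO charges and bond orders are Wiberg bond orders in the IAO basis. Do C4-C2 and C7-O8 change together, or one after the other? Along the path C7-O8 changes before C4-C2. C7-O8 is half changed at 33% of the stretch of the path in which the bonds change, and C4-C2 is half changed at 65% of that stretch.

Now we walk the path from the reactant end. Energies are given in electronic energy at B3LYP-D3(BJ)/def2-SVP in the gas phase, unless something else is named, and a barrier is counted from the minimum at the reactant end of the path. We keep our eyes on C4-C2 and C7-O8. 3% into the stretch of the path in which the bonds change, the electronic energy at B3LYP-D3(BJ)/def2-SVP in the gas phase stands at 14.9 kcal/mol above the minimum at the reactant end of the path; C4-C2 is 1.52 Å long (bond order 0.93), C7-O8 is 1.46 Å long (0.89).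

Next we look again at C7-O8 and C4-C2. 49% into that stretch the energy stands at 44.1 kcal/mol; C4-C2 is 1.65 Å long (bond order 0.75), C7-O8 is 2.19 Å long (0.28). The point at 49% of that stretch is not the path's end: its energy stands 22.8 kcal/mol above the minimum at the product end of the path. The calculation gives a reaction energy of 21.3 kcal/mol in electronic energy between the minima at the two ends of the path at B3LYP-D3(BJ)/def2-SVP in the gas phase.

Where does the transition state lie? The transition state lies at 60% of the stretch of the path in which the bonds change. At that saddle point we return to the two ring bonds, C7-O8 and C4-C2: C7-O8 is further along than C4-C2 at the transition state. Judged by how far the bond changes have come at the transition state, 63% on average (under 40% early, over 60% late), the transition state is late; the per cent of the stretch says where it lies on the way, which is another measure.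

How high is the transition state? The calculation finds a barrier of 46.6 kcal/mol in electronic energy above the minimum at the reactant end of the path at B3LYP-D3(BJ)/def2-SVP in the gas phase. Beside it stands a barrier of 48.8 kcal/mol in electronic energy above the minimum at the reactant end of the path at ωB97M-V/def2-TZVP//B3LYP-D3(BJ)/def2-SVP in the gas phase.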